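Which bonds change in the step `C/[C:6]([N:8]=[N+:9]=[N-:7])=[N:3]\c1ccc(F)cc1>>C[c:6]1[n:8][n:9][n:7][n:3]1-c1ccc(F)cc1`, and what reaction energy belongs to it? The step drawn here, read from left to right, is an azide-tetrazole ring closure. C6 carries a methyl group, N3 carries a para-fluorophenyl group, and a double bond joins C6 to N3. The azide chain stands on C6 through N8 and runs from N8 over N9 to the terminal N7. N9 bears a formal positive charge and N7 a formal negative charge. On the left there is one open-chain molecule, in which N3 and N7 share no bond. On the right there is again one molecule, a five-membered ring of one carbon and four nitrogen atoms with no formal charges. Its ring atoms run C6, N8, N9, N7, N3 and back to C6. The one new bond is N3-N7, and it closes the ring between the nitrogen that bears the aryl group and the end of the azide chain. No bond is lost outright, for each pair of atoms joined on the left is still joined on the right. In a Kekulé drawing of the ring, N3-C6 and N8-N9 each drop to a single bond and C6-N8 rises to a double bond. N3 goes from two neighbours to three, and N7 from one neighbour to two. The class is one in which one molecule becomes another; the level is B3LYP-D3(BJ)/def2-SVP in the gas phase, for geometries and harmonic frequencies too; both reaction energies are taken between the reactant and the product, each at its lowest located minimum, the reactant side's energy being taken off the product side's; 298.15 K, every species an ideal gas at 1 atm. This step's reaction energy: -11.7 kcal/mol in electronic energy, -9.1 kcal/mol in free energy; the correction is +2.6 kcal/mol. The entropy term alone comes to +1.8 kcal/mol: as many molecules leave as entered, and what changes is mostly vibration; beside the entropy term stands +0.8 kcal/mol of zero-point energy and thermal enthalpy. Whatever the class, over 14,077 computed steps in which one molecule becomes another, the largest with 26 non-hydrogen atoms, the median correction is 0.0 kcal/mol, four in five from -1.7 kcal/mol to +2.8 kcal/mol; for any such step of a class not counted here the electronic reaction energy stands as the estimate; margin 2.8 kcal/mol. Set apart as this class, 401 counted steps show a median correction of +2.2 kcal/mol, with +1.9 kcal/mol to +2.7 kcal/mol for four in five; this step lies inside that range. With the class known, add 2.2 kcal/mol to a further step's electronic reaction energy to get the one in free energy, with a margin of 0.5 kcal/mol (how far that range reaches from its median); both margins are on the correction between the two kinds of energy, neither on the level's own error. This step by the coarser rule: -11.7 kcal/mol unchanged, against -9.1 kcal/mol from the calculation, a gap of 2.6 kcal/mol, inside that rule's margin of 2.8 kcal/mol. With the class's median instead, -11.7 kcal/mol plus 2.2 kcal/mol makes -9.5 kcal/mol, 0.4 kcal/mol away from the computed -9.1 kcal/mol, inside the class's margin of 0.5 kcal/mol; here the class's rule comes nearer.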